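`C[C:5](C)([C:6](N)=[N+:3]=[CH-:1])[CH3:7]`

Which bonds change in this step, and what barrier does it carry? C6 carries an amino group and stands between two neighbours: C5, a quaternary carbon bearing three methyl groups, one of which is C7, and N3, which holds a formal positive charge and is joined by a double bond to C1, a carbon with one hydrogen and a formal negative charge: `C[C:5](C)([C:6](N)=[N+:3]=[CH-:1])[CH3:7]>>C[C:5](C)=[C:6](N)/[N:3]=[CH:1]\[CH3:7]`. The bonds that change in this step: a carbon-carbon bond forms, a carbon-carbon bond breaks, a carbon-carbon single bond becomes a double bond and a carbon-nitrogen double bond becomes a single bond; the members of its class, steps that start from one molecule, drawn from a public data set and recomputed here, share this pattern. The sorting looks at the changing bonds and at which of them share an atom, at nothing beyond in the molecule; the members hold up to 9 non-hydrogen atoms. The reactant carries no net charge, and its charges sit on the neighbouring atoms N3 and C1. N3 is the centre of a cumulated unit, with one double bond to C6 and another to C1. C7 bears three hydrogens and is the methyl group that shifts. C7-C5 breaks and C7-C1 forms, which places C7 at the other end of the chain, three bonds along from C5. C6-C5 rises to a double bond and C6-N3 drops to a single bond. What is new in the product is a methyl group on C1, beside its hydrogen, and a double bond from C6 to C5, which now bears two methyl groups. The formal charges on N3 and C1 are gone. Barriers from the minimum at the reactant end of the path, in electronic energy, in the gas phase, on geometries optimised at B3LYP-D3(BJ)/def2-SVP. +3.0 kcal/mol: by so much this step's barrier moves from B3LYP-D3(BJ)/def2-SVP, 56.3 kcal/mol, to ωB97M-V/def2-TZVP, 59.3 kcal/mol. Its class, 38 steps computed alike, has a median of +0.7 kcal/mol for that change, with eight of ten from -3.6 kcal/mol to +3.0 kcal/mol: this step lies at the upper edge of that span. The class's median move, +0.7 kcal/mol, is smaller than the allowance, so it is the allowance that counts; the barrier at ωB97M-V/def2-TZVP of a next step computed alike is estimated by its barrier at B3LYP-D3(BJ)/def2-SVP with the class's median added, give or take 4.3 kcal/mol: in the class itself that held for eight of ten or more of the steps. If nothing is added, this step's barrier at B3LYP-D3(BJ)/def2-SVP is 3.0 kcal/mol off the one at ωB97M-V/def2-TZVP; adding the median gives 57.0 kcal/mol and leaves 2.3 kcal/mol: within the allowance. The 38 steps counted include this step.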